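Notes to self on the cyano shift in `C[C@H](C#N)C=O`. The forecaster could see the two drawn structures, the list of bonds that change, and what was being asked. It could see nothing from the calculation: no length, no bond order, no charge, no energy.

What the drawings say. The reactant `C[C@H:9]([C:8]#N)[CH:1]=[O:6]` has the cyano carbon C8 on C9, and C9 also carries a methyl group and the aldehyde carbon C1, which is double-bonded to O6. The product `C/[CH:9]=[CH:1]/[O:6][C:8]#N` has C8 on O6. Between the two pictures O6-C8 forms and C9-C8 breaks. C9-C1 rises to a double bond. C1-O6 drops to a single bond. The reacting atoms C9, C1, O6 and C8 make a ring of four atoms at the transition state, and the product side is one molecule.

Now the forecast. The forecaster reasoned that a four-centre migration needs no partner but is geometrically demanding. It reasoned that C8 would have to bind to both C9 and O6 at once. The forecaster pictured the cyano group as a good migrating group, since its carbon could take up negative charge while the three-atom framework would take on cation character. The forecaster thought of the transition state as an ion pair kept together by two partial bonds. Even with that help, the barrier was expected to be above what a pericyclic rearrangement through a wider ring would cost. The forecaster argued that the reaction should cost some energy, because a carbon-carbon bond and a carbonyl group would be traded for a carbon-oxygen single bond and an enol double bond. From that it guessed a central transition state. The forecaster expected both changing bonds to be stretched there, and it expected the forming bond to be the shorter one, since the carbon-oxygen bond of the product should be shorter than the carbon-carbon bond being given up.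

The data set of Grambow, Pattanaik and Green reports no path followed down from this saddle point; it checked that the motion of the imaginary mode fits the bonds that change. The saddle point and the energies at B97-D3/def2-mSVP are the set's: enthalpies in the gas phase, each side as the set optimised it. Ours, at B3LYP-D3(BJ)/def2-SVP on the set's geometries, are the bond orders (Wiberg, IAO basis), the IAO charges and any energy named at that level.

Geometry of the four-membered ring comes next in these notes. For reference, the calculation gives C9-C8 at 1.47 Å in the reactant, and it gives O6-C8 at 1.30 Å in the product. The saddle point shows O6-C8 at 1.53 Å and C9-C8 at 1.89 Å at the transition state. In bond orders the calculation gives O6-C8 with a bond order of 0.76 and C9-C8 with a bond order of 0.50. The two framework bonds come out as C9-C1 with a bond order of 1.34 and C1-O6 with a bond order of 1.35. On how far each has come: O6-C8 has made 65% of its change in bond order, and C9-C8 has made 52% of its change in bond order. As one figure for the saddle point: on average the two forming and breaking bonds stand at 58% of their change in bond order.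

Charges, to set beside the ion-pair idea. In the reactant the calculation puts 0.12 e on C8 in the reactant, -0.17 e on C9 and -0.35 e on O6. At the transition state it puts 0.19 e on C8 at the transition state, -0.22 e on C9 and -0.25 e on O6. The guess that the cyano carbon would take up negative charge does not hold: C8 becomes more positive.

Energies. The calculation gives a barrier above the reactant that comes to 77.5 kcal/mol. For the two sides it gives a reaction energy that comes to 22.5 kcal/mol. For the way back it gives a reverse barrier above the product that comes to 55.0 kcal/mol.

Verdicts, item by item. On the forming bond: the blind forecast of 1.95 Å for O6-C8 at the transition state was 0.42 Å too long. On the breaking bond: the forecast of 2.10 Å for C9-C8 was 0.21 Å too long. On the position of the saddle point: the blind forecast that the transition state would be central holds: the saddle point is central. On the height: the blind forecast of 47.0 kcal/mol for the barrier was 30.5 kcal/mol too low.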